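`[cH:9]1[cH:1][cH:10][n:8][n:2][cH:4]1.CS/[CH:11]=[CH:5]/C`

Which bonds have to be made and which broken between C4, C5, C10 and C11 can be read straight off the drawing: `[cH:9]1[cH:1][cH:10][n:8][n:2][cH:4]1.CS/[CH:11]=[CH:5]/C>>CS[C@@H:11]1[C@@H:4]2[CH:9]=[CH:1][C@@H:10]([N:8]=[N:2]2)[C@H:5]1C`. As drawn, from left to right, this step is a Diels-Alder reaction of an azine with an alkene or allene. The left side holds two molecules. One is pyridazine, `[cH:9]1[cH:1][cH:10][n:8][n:2][cH:4]1`, a six-membered aromatic ring with two neighbouring nitrogens, N8 and N2, and with C4 and C10 as the two ring carbons opposite each other. The other is methyl propenyl sulfide, `C/[CH:5]=[CH:11]/SC`, a trans alkene with C11 and C5 as its double-bonded carbons; C11 carries the methylthio group and C5 the methyl group. The right side holds one molecule, `CS[C@H:11]1[C@H:5](C)[C@H:10]2[CH:1]=[CH:9][C@@H:4]1[N:2]=[N:8]2`, a bicycle with C4 and C10 as its bridgeheads and three two-atom bridges between them: C9-C1, N2-N8 and C5-C11. Two bonds form: C10-C5 joins the methyl-bearing alkene carbon to the ring, and C4-C11 joins the sulfur-bearing one. No pair of bonded atoms comes apart in the drawing. C5-C11 drops to a single bond. Inside the old ring, C10-N8, N2-C4, C1-C10 and C9-C4 each drop to a single bond, N8-N2 rises to a double bond, and C9-C1 rises to a double bond. The product is drawn with a defined configuration at C4, C5, C10 and C11. Both reaction energies are taken between the separate, relaxed molecules of the two sides, the reactant side's energy being taken off the product side's; in this class two molecules become one; geometries, harmonic frequencies and energies are all computed at B3LYP-D3(BJ)/def2-SVP in the gas phase. The correction of this step is +3.6 kcal/mol: its reaction energy is -6.0 kcal/mol in electronic energy and -2.4 kcal/mol with zero-point energy. Every vibration keeps some energy even at absolute zero, its zero-point energy; where two molecules join, part of their translation and rotation turns into new vibrations, which add to the product side's zero-point energy. Over 22,029 computed steps of every class in which two molecules become one (up to 28 non-hydrogen atoms), the corrections centre on a median of +4.5 kcal/mol, with four in five between +3.4 kcal/mol and +5.6 kcal/mol; a step of an unknown class can go by this: add 4.5 kcal/mol to its electronic reaction energy, give or take 1.1 kcal/mol. That margin comes from the classes counted, most of them cycloadditions, and holds less often outside them. Counting this class alone, 586 steps give a median correction of +4.1 kcal/mol, four in five between +3.6 kcal/mol and +4.6 kcal/mol; the step told here stands at the lower end of that range. The reaction energy with zero-point energy of a further step of this class is estimated by its electronic reaction energy plus 4.1 kcal/mol, the margin being 0.5 kcal/mol (how far that range reaches from its median); the two margins come from how far the corrections scatter; the error of the level itself is in neither. The coarser rule, worked on this step, gives -1.5 kcal/mol where the calculation has -2.4 kcal/mol: 0.9 kcal/mol apart, inside the coarser rule's margin of 1.1 kcal/mol. The class's rule, worked likewise: -6.0 kcal/mol plus 4.1 kcal/mol gives -1.9 kcal/mol, 0.5 kcal/mol from the computed -2.4 kcal/mol, inside the class's margin of 0.5 kcal/mol; of the two the class's rule lands nearer.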